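`FC(F)(F)c1ccc([C:7]#[CH:9])cc1.C[S:1][OH:3]>>C[S@:1](/[CH:9]=[CH:7]/c1ccc(C(F)(F)F)cc1)=[O:3]`

`FC(F)(F)[C:7]#[CH:9].C[S:1][OH:3]>>C[S@@:1](/[CH:9]=[CH:7]/C(F)(F)F)=[O:3]`

The two reactions drawn here belong to one class: read from left to right, each is a syn addition of a sulfenic acid to an alkyne over five centres, giving the vinyl sulfoxide.

Single change between the two structures: the group on C7. The 4-(trifluoromethyl)phenyl member has a benzene ring bonded to C7 through one ring carbon, with a trifluoromethyl group on the ring carbon para to that one. The trifluoromethyl member has the trifluoromethyl group bonded straight to C7, with no ring in between. Each alkyne is terminal: C7 is triple-bonded to C9, and C9 carries its own hydrogen. The partner in both members is methanesulfenic acid: a methyl group on S1, S1 bonded to O3, O3 bonded to H3. Bond changes, told once for both: C7-H3 forms, C9-S1 forms, O3-H3 breaks. C7-C9 is a triple bond in the alkyne and is drawn as a double bond in the product. The varied group therefore sits on an atom that gains a bond, C7, and next to C9, the atom that takes up S1. In the 4-(trifluoromethyl)phenyl member, the trifluoromethyl group itself stands further off, out on the ring. Each product is a vinyl sulfoxide: S1 carries the methyl group, doubly bonded O3 and C9, while C7 carries the former H3 and the varied group. S1 and the varied group are drawn trans across the alkene.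

The geometries come from B3LYP-D3(BJ)/def2-SVP for both kinds of energy, the harmonic frequencies from the same level; a gap is called only where it is larger than 1.0 kcal/mol; the barriers are told at B3LYP-D3(BJ)/def2-SVP, in the gas phase, all of them; a barrier means, for both members, the height above the separated molecules; to get the zero-point-corrected energy, the harmonic vibrations' zero-point energy is added to the electronic energy.

In electronic energy the barrier is 9.1 kcal/mol for the 4-(trifluoromethyl)phenyl member and 3.3 kcal/mol for the trifluoromethyl member; the trifluoromethyl member's is the lower by 5.8 kcal/mol.

The 4-(trifluoromethyl)phenyl member comes to a barrier of 7.8 kcal/mol in the zero-point-corrected energy, the trifluoromethyl member to one of 3.1 kcal/mol: the trifluoromethyl member has the lower one, by 4.7 kcal/mol.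

From electronic energy to the zero-point-corrected energy the 4-(trifluoromethyl)phenyl member's barrier moves by -1.3 kcal/mol and the trifluoromethyl member's by -0.2 kcal/mol; taken as the trifluoromethyl member's barrier less the 4-(trifluoromethyl)phenyl member's, the gap is -5.8 kcal/mol in electronic energy and -4.7 kcal/mol in the zero-point-corrected energy, a move of 1.1 kcal/mol.

Taking the counted pairs of the class together, 208 pairs of 166 reactions, the sizes of the moves have these medians: 1.3 kcal/mol for a barrier, 0.2 kcal/mol for a gap; for eight of ten gaps the move is 0.4 kcal/mol or less; 96 of the pairs have a gap that is called in electronic energy: in the zero-point-corrected energy the order is kept in 91 of these, turned round in none and too close to call in 5; this pair is one of those counted.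

For a further pair of this class, the gap in electronic energy carries over to the zero-point-corrected energy as it is, within 0.4 kcal/mol in eight cases of ten; against a gap's 0.2 kcal/mol, a barrier's own median move is 1.3 kcal/mol: twice as much or more; how true the harmonic treatment is lies outside these numbers.

Worked on this pair: a move of 1.1 kcal/mol, beyond the 0.4 kcal/mol that eight of ten keep; the order of the two holds, with the trifluoromethyl member the lower in electronic energy as in the zero-point-corrected energy.

How often such an estimate holds was counted on some computed cases of the class; for further cases it may hold less often.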